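`C[S@@:3]([CH2:2][CH:6]=[CH2:5])=[N:1]S(=O)(=O)c1ccc(Cl)cc1`

Which bonds have to be made and broken among C2, S3, C5 and N1? You read them off the step as drawn: `C[S@@:3]([CH2:2][CH:6]=[CH2:5])=[N:1]S(=O)(=O)c1ccc(Cl)cc1>>C[S:3][N:1](S(=O)(=O)c1ccc(Cl)cc1)[CH2:5][CH:6]=[CH2:2]`. C5-N1 is the new bond, C2-S3 breaks, and S3-N1 drops to a single bond. Now look along the chain of three carbons: C6-C2 rises to a double bond, and C5-C6 drops to a single bond. So the chain has turned end for end. C5, the free methylene end on the left, is bonded to nitrogen on the right, and C2, which held sulfur on the left, is the free methylene end on the right. S3 keeps its methyl group, and N1 keeps its sulfonyl group with the chlorinated benzene ring. The step drawn here, read from left to right, is a [2,3] rearrangement of an allyl sulfilimine to an N-allyl sulfenamide.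

The saddle point and the minima on both sides were optimised at B3LYP-D3(BJ)/def2-SVP, and every other level you meet today is a single-point energy on those structures. What is open? How far does the barrier differ from one level to another, how high is it at each level, and what energy separates reactant and product? Before we start, one convention: unless the sentence names something else, read every energy as electronic energy at B3LYP-D3(BJ)/def2-SVP in the gas phase and every barrier as measured from the reactant at its lowest located minimum.

Take the shifts level by level. What does a change of basis set alone do? Set against B3LYP-D3(BJ)/def2-SVP, B3LYP-D3(BJ)/6-31G(d)//B3LYP-D3(BJ)/def2-SVP moves the barrier, counted from the reactant at its lowest located minimum, by 0.3 kcal/mol: the two values count as about the same; both barriers are in electronic energy in the gas phase. Now keep the basis set of the geometry's level and change the functional. Set against B3LYP-D3(BJ)/def2-SVP, PBE0-D3(BJ)/def2-SVP//B3LYP-D3(BJ)/def2-SVP raises the barrier, counted from the reactant at its lowest located minimum, by 2.7 kcal/mol; both barriers are in electronic energy in the gas phase. A third functional comes next, on the basis set of our opening shift. Set against B3LYP-D3(BJ)/def2-SVP, M06-2X/6-31G(d)//B3LYP-D3(BJ)/def2-SVP raises the barrier, counted from the reactant at its lowest located minimum, by 5.2 kcal/mol; both barriers are in electronic energy in the gas phase. What happens when that functional gets a different basis set? Set against B3LYP-D3(BJ)/def2-SVP, M06-2X/6-311+G(d,p)//B3LYP-D3(BJ)/def2-SVP raises the barrier, counted from the reactant at its lowest located minimum, by 4.8 kcal/mol; both barriers are in electronic energy in the gas phase. One more functional remains, on that same basis set. Set against B3LYP-D3(BJ)/def2-SVP, ωB97X-D/6-311+G(d,p)//B3LYP-D3(BJ)/def2-SVP raises the barrier, counted from the reactant at its lowest located minimum, by 6.2 kcal/mol; both barriers are in electronic energy in the gas phase.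

So how high is the barrier itself? Keep the same order, and begin at the geometry's own level, where the saddle point stands at a barrier of 10.4 kcal/mol at B3LYP-D3(BJ)/def2-SVP in the gas phase, in electronic energy, above the reactant at its lowest located minimum. The change of basis set brings a barrier of 10.7 kcal/mol at B3LYP-D3(BJ)/6-31G(d)//B3LYP-D3(BJ)/def2-SVP in the gas phase, in electronic energy, above the reactant at its lowest located minimum. The second functional gives a barrier of 13.1 kcal/mol at PBE0-D3(BJ)/def2-SVP//B3LYP-D3(BJ)/def2-SVP in the gas phase, in electronic energy, above the reactant at its lowest located minimum. For the third functional you have a barrier of 15.6 kcal/mol at M06-2X/6-31G(d)//B3LYP-D3(BJ)/def2-SVP in the gas phase, in electronic energy, above the reactant at its lowest located minimum. Its partner level gives a barrier of 15.2 kcal/mol at M06-2X/6-311+G(d,p)//B3LYP-D3(BJ)/def2-SVP in the gas phase, in electronic energy, above the reactant at its lowest located minimum. The last level gives a barrier of 16.6 kcal/mol at ωB97X-D/6-311+G(d,p)//B3LYP-D3(BJ)/def2-SVP in the gas phase, in electronic energy, above the reactant at its lowest located minimum.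

What about the two ends of the path, the sulfilimine on the left and the sulfenamide on the right? Again start at the geometry's own level, with a reaction energy of -25.2 kcal/mol at B3LYP-D3(BJ)/def2-SVP in the gas phase, in electronic energy, between the reactant and the product, each at its lowest located minimum. Next in the order comes a reaction energy of -23.1 kcal/mol at B3LYP-D3(BJ)/6-31G(d)//B3LYP-D3(BJ)/def2-SVP in the gas phase, in electronic energy, between the reactant and the product, each at its lowest located minimum. The second functional gives a reaction energy of -25.3 kcal/mol at PBE0-D3(BJ)/def2-SVP//B3LYP-D3(BJ)/def2-SVP in the gas phase, in electronic energy, between the reactant and the product, each at its lowest located minimum. The third gives a reaction energy of -25.4 kcal/mol at M06-2X/6-31G(d)//B3LYP-D3(BJ)/def2-SVP in the gas phase, in electronic energy, between the reactant and the product, each at its lowest located minimum. Its partner level has a reaction energy of -25.0 kcal/mol at M06-2X/6-311+G(d,p)//B3LYP-D3(BJ)/def2-SVP in the gas phase, in electronic energy, between the reactant and the product, each at its lowest located minimum. And the closing entry is a reaction energy of -24.2 kcal/mol at ωB97X-D/6-311+G(d,p)//B3LYP-D3(BJ)/def2-SVP in the gas phase, in electronic energy, between the reactant and the product, each at its lowest located minimum. Outside that comparison, ωB97M-V/def2-TZVP, which benchmarks usually find more accurate, gives this step a barrier of 19.7 kcal/mol and a reaction energy of -17.6 kcal/mol on the same geometries.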